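Start with what hangs on the reacting atoms. In the azide `C=C[N:4]=[N+:2]=[N-:6]` the chain runs N4, N2, N6: N4 carries the vinyl group, N2 sits in the middle with the formal plus charge, and N6 is the terminal nitrogen with the formal minus charge. In the alkyne `[CH:3]#[C:1]CF` the triple bond joins C1 and C3: C1 carries the fluoromethyl group and C3 carries a hydrogen. So the alkyne has two different ends, and the azide has two different ends as well, N4 with its vinyl group and N6 bare.

Drawn in full, with labels on the reacting atoms, the step is `C=C[N:4]=[N+:2]=[N-:6].FC[C:1]#[CH:3]>>C=C[n:4]1[n:2][n:6][c:1](CF)[cH:3]1`. As drawn, from left to right, this step is a 1,3-dipolar cycloaddition of an azide to an alkyne.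

Two bonds form, N4-C3 and N6-C1. That pairing puts the nitrogen bearing the vinyl group on the carbon bearing the hydrogen, and the terminal nitrogen on the carbon bearing the fluoromethyl group. The product `C=C[n:4]1[cH:3][c:1](CF)[n:6][n:2]1` holds a five-membered ring. In it N2 sits between N4 and N6, and C1 and C3 are the two ring carbons. C3-C1 stands as a triple bond on the left of the arrow and as a ring bond on the right, and N2-N6 is a ring bond on the right as well.

Open for now: how high the climb is, and where on the path the transition state stands. Two conventions for the numbers from here on. Here the level is B3LYP-D3(BJ)/def2-SVP in the gas phase, energies are told in electronic energy and a barrier is measured from the complex of the two partners, save where something else is named. The charges are IAO charges and the bond orders are of Wiberg's kind, in the IAO basis. The path runs in one stage.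

Now the path, with eyes on N4-C3 and N6-C1. 1% of the way along the stretch of the path in which the bonds change, the electronic energy at B3LYP-D3(BJ)/def2-SVP in the gas phase lies 10.4 kcal/mol above the complex of the two partners; N4-C3 measures 2.46 Å (bond order 0.07), N6-C1 measures 2.60 Å (0.06).

Where does the transition state lie? The transition state comes at 33% of the stretch of the path in which the bonds change. How far have the two forming bonds got at that point? The two forming bonds have made 22% of their change in bond order at the transition state, on average: by that measure (under 40% early, over 60% late) it is early; where it lies on the way, in per cent of the stretch, is another measure. How high is the climb to it? The calculation gives a 16.4 kcal/mol barrier at B3LYP-D3(BJ)/def2-SVP in the gas phase, in electronic energy, above the complex of the two partners. Beside it stands a 21.3 kcal/mol barrier at ωB97M-V/def2-TZVP//B3LYP-D3(BJ)/def2-SVP in the gas phase, in electronic energy, above the complex of the two partners.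

Then N4-C3 and N6-C1 again, beyond the transition state. 77% of the way along the stretch of the path in which the bonds change, the electronic energy at B3LYP-D3(BJ)/def2-SVP in the gas phase lies 18.8 kcal/mol below the complex of the two partners; N4-C3 measures 1.72 Å (bond order 0.89), N6-C1 measures 1.61 Å (0.98). The path goes on beyond the point at 77% of that stretch: the energy there is still 50.8 kcal/mol above the minimum at the product end of the path. The step as a whole comes to a -69.6 kcal/mol reaction energy at B3LYP-D3(BJ)/def2-SVP in the gas phase, in electronic energy, between the minima at the two ends of the path.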